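`COC(=O)[C:3]1=[C:10](C(F)(F)F)[N:6](C)[C:2](=[O:8])[C:9]1=O>>COC(=O)[C:3](/[C:10](C(F)(F)F)=[N:6]/C)=[C:9]=O.[C-:2]#[O+:8]`

`COC(=O)[C:3]1=[C:10](Oc2ccccc2)[N:6](C)[C:2](=[O:8])[C:9]1=[O:4]>>COC(=O)[C:3](/[C:10](Oc1ccccc1)=[N:6]/C)=[C:9]=[O:4].[C-:2]#[O+:8]`

As drawn, from left to right, either reaction is a loss of carbon monoxide from a pyrrole-2,3-dione to an imidoylketene.

One group is swapped between the two starting materials: the trifluoromethyl member has a trifluoromethyl group on C10, and the phenoxy member has a phenoxy group there, joined to C10 through its oxygen. Everything else in the two drawings is the same. Each starting material is a five-membered ring of four carbons and one nitrogen. Going round it, C3 carries the methyl ester and is double-bonded to C10; C10 carries the swapped group and is joined to N6; N6 carries a methyl group and is joined to C2, a carbonyl carbon with O8; C2 is joined to C9, a second carbonyl carbon, and C9 is joined back to C3. In both members two bonds break, N6-C2 and C2-C9, and no bond forms. That cuts C2 and O8 out of the ring as a unit. C2-O8 rises to a triple bond. N6-C10 rises to a double bond. C3-C10 drops to a single bond. C9-C3 rises to a double bond. The swapped group stands directly on C10, an atom that keeps all its neighbours; C10 is an end of N6-C10 and of C3-C10, and it is bonded to N6, the atom at one end of N6-C2. The products are carbon monoxide, from C2 and O8, and an open-chain ketene with an imine on it: C3 holds the ester, C9 holds its oxygen, and N6 keeps its methyl group, with the swapped group still on C10.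

A gap is called only where it is larger than 1.0 kcal/mol; the zero of both barriers is the reactant at its lowest located minimum; the barriers are told in electronic energy, all of them at B3LYP-D3(BJ)/def2-SVP; both media are asked on one set of geometries, optimised in the gas phase.

The barriers in the gas phase are 43.3 kcal/mol for the trifluoromethyl member and 42.7 kcal/mol for the phenoxy member: the two lie 0.6 kcal/mol apart, too close to call.

In a conductor-like polarizable continuum model of acetonitrile one finds a barrier of 47.0 kcal/mol for the trifluoromethyl member and of 48.9 kcal/mol for the phenoxy member: the two lie 1.9 kcal/mol apart, and the trifluoromethyl member has the lower barrier.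

With the change of medium the trifluoromethyl member's barrier moves by +3.7 kcal/mol and the phenoxy member's by +6.2 kcal/mol; with its sign, as the phenoxy member's barrier less the trifluoromethyl member's, the gap reads -0.6 kcal/mol and then +1.9 kcal/mol: a move of 2.5 kcal/mol.

Over 202 counted pairs, made of 139 reactions of this class, a barrier's move has a median size of 5.0 kcal/mol, a gap's move one of 0.7 kcal/mol, and eight of ten gaps move by no more than 1.6 kcal/mol; where the gap is called in the gas phase, in 139 pairs, the order holds in the conductor-like model of acetonitrile in 125, turns in none and is too close to call in 14; the count holds this pair too.

Turning to a further pair of the class, the gap in the conductor-like model of acetonitrile is estimated as the gap in the gas phase, plus or minus 1.6 kcal/mol in eight cases of ten; against a gap's 0.7 kcal/mol, a barrier's own median move is 5.0 kcal/mol: twice as much or more; none of these numbers says how accurate the continuum model is.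

Here the gap moves by 2.5 kcal/mol and so lies beyond the 1.6 kcal/mol that eight of ten keep; the order of the two is too close to call in the gas phase and called in the conductor-like model of acetonitrile, with the trifluoromethyl member the lower.

How often such an estimate holds was counted on some computed cases of the class; for further cases it may hold less often.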